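`O[c:1]1[nH]cc([NH2:9])[cH:2]1`

Two bonds carry this step: N9-C2 forms, and C1-C2 breaks. Before any number is trusted, the structures have to be read. The reactant `O[c:1]1[nH]cc([NH2:9])[cH:2]1` is a five-membered ring with one nitrogen in it. C1 bears the hydroxyl group and is bonded to C2. The amino nitrogen N9 hangs on the ring carbon next to C2 on the other side. In the product `O[C-:1]=[NH+][CH-]C1=[CH:2][NH2+:9]1` the five-membered ring is open at C1-C2. N9, C2 and the carbon between them now make a three-membered ring. The product as drawn carries four formal charges, two positive and two negative, while the reactant as drawn carries none. At the saddle point the reacting atoms form a ring of six atoms.

What has to be known next is where the geometries come from. The saddle point and the minima on both sides were optimised at B3LYP-D3(BJ)/def2-SVP in the gas phase; every other level enters as a single point on those geometries. A convention is needed before any energy appears: energies are given in electronic energy at B3LYP-D3(BJ)/def2-SVP in the gas phase, unless something else is named, and a barrier is counted from the minimum at the reactant end of the path.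

Three questions are open. How high is the climb out of the reactant minimum? How much of that number belongs to the dispersion term? What happens to it when the same set of geometries is handed to another level?

The dispersion term comes up for inspection at the start, and at B3LYP-D3(BJ)/def2-SVP, in electronic energy, the D3(BJ) dispersion term moves the barrier, counted from the minimum at the reactant end of the path, by 0.6 kcal/mol, which counts as about the same.

Then the change to the next level has to be asked about, and the calculation finds that in electronic energy in the gas phase, the change from B3LYP-D3(BJ)/def2-SVP to M06-2X/def2-TZVP//B3LYP-D3(BJ)/def2-SVP moves the barrier, counted from the minimum at the reactant end of the path, by 0.2 kcal/mol, which counts as about the same.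

One level remains, and here the calculation finds that in electronic energy in the gas phase, the change from B3LYP-D3(BJ)/def2-SVP to ωB97M-V/def2-TZVP//B3LYP-D3(BJ)/def2-SVP lowers the barrier, counted from the minimum at the reactant end of the path, by 2.7 kcal/mol.

With the shifts known, the sceptic still wants the barriers themselves, in the same order of levels. At the geometry's own level the calculation gives a barrier of 122.0 kcal/mol in electronic energy above the minimum at the reactant end of the path at B3LYP-D3(BJ)/def2-SVP in the gas phase. Taking the dispersion term away, it gives a barrier of 121.5 kcal/mol in electronic energy above the minimum at the reactant end of the path at B3LYP/def2-SVP//B3LYP-D3(BJ)/def2-SVP in the gas phase. The next single point gives a barrier of 121.8 kcal/mol in electronic energy above the minimum at the reactant end of the path at M06-2X/def2-TZVP//B3LYP-D3(BJ)/def2-SVP in the gas phase. The remaining single point gives a barrier of 119.3 kcal/mol in electronic energy above the minimum at the reactant end of the path at ωB97M-V/def2-TZVP//B3LYP-D3(BJ)/def2-SVP in the gas phase.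

And where does the path end, counted between its two minima? At the geometry's own level the calculation gives a reaction energy in electronic energy between the minima at the two ends of the path at B3LYP-D3(BJ)/def2-SVP in the gas phase that comes to 118.7 kcal/mol. With the dispersion term left out it gives a reaction energy in electronic energy between the minima at the two ends of the path at B3LYP/def2-SVP//B3LYP-D3(BJ)/def2-SVP in the gas phase that comes to 117.6 kcal/mol. The next level gives a reaction energy in electronic energy between the minima at the two ends of the path at M06-2X/def2-TZVP//B3LYP-D3(BJ)/def2-SVP in the gas phase that comes to 115.4 kcal/mol. The remaining level gives a reaction energy in electronic energy between the minima at the two ends of the path at ωB97M-V/def2-TZVP//B3LYP-D3(BJ)/def2-SVP in the gas phase that comes to 115.6 kcal/mol.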